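Exam question: what does the step `CO[C:3](=[CH2:4])[CH-:8][N+:7]#[C:2]C1OCCO1>>CO[C:3]1=[CH:8][N:7]=[C:2](C2OCCO2)[CH2:4]1` do to its bonds, and how high is its barrier?

C2 carries a dioxolane ring and is triply bonded to N7, the atom with the formal positive charge. Next to N7 stands C8, which has one hydrogen and the formal negative charge. C8 is bonded to C3, which carries the methoxy group and is double bonded to the methylene end, C4. The open chain thus runs C2, N7, C8, C3, C4, and its two ends are C2 and C4.

As drawn, from left to right, this step is a 1,5-electrocyclisation of a C-vinyl nitrile ylide.

One bond forms, C2-C4, and as drawn none breaks. The product holds a five-membered ring with one nitrogen. In the drawing, C8-C3 rises to a double bond, C3-C4 drops to a single bond, and C2-N7 goes from triple to double.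

How far has the new bond come at the saddle point, and what has happened along the chain? The charges are IAO charges and the bond orders are of Wiberg's kind, in the IAO basis, at B3LYP-D3(BJ)/def2-SVP. The two ends of the chain show a C2-C4 distance of 2.45 Å at the transition state and a C2-C4 bond order of 0.29. The closed ring has a C2-C4 distance of 1.51 Å at the product end of the path. C2-C4 has covered 23% of the way to its product bond order at the transition state, and this is an early transition state. On the carbon side of the chain, the optimised structure has a C8-C3 bond order of 1.23 at the transition state and a C3-C4 bond order of 1.51. On the nitrogen side stand a C2-N7 bond order of 1.90 and a C8-N7 bond order of 1.42. Along the path the bonds change in one stage.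

Does charge shift on the two ends of the chain as they approach each other? The calculation places -0.07 e on C2 at the reactant end of the path and 0.00 e on C2 at the transition state. Beside these stand -0.43 e on C4 at the reactant end of the path and -0.42 e on C4 at the transition state.

How high is the climb to this saddle point, and where does the step end? Here the level is ωB97X-D/def2-TZVP//B3LYP-D3(BJ)/def2-SVP in the gas phase, energies are told in enthalpy and a barrier is measured from the minimum at the reactant end of the path, save where something else is named. The climb comes out as a 12.9 kcal/mol barrier at ωB97X-D/def2-TZVP//B3LYP-D3(BJ)/def2-SVP in the gas phase, in enthalpy, above the minimum at the reactant end of the path. The step ends with a reaction energy of -42.2 kcal/mol at ωB97X-D/def2-TZVP//B3LYP-D3(BJ)/def2-SVP in the gas phase, in enthalpy, between the minima at the two ends of the path.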